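The forecaster thought first of a shift: a formyl group should hop from one ring carbon to the next one. I follow that reading on the structures myself. The starting molecule is `Nc1c[nH]c(C=O)c1`, with labels `N[c:6]1c[nH:3][c:9]([CH:5]=O)[cH:4]1`. It is a ring of five atoms. N3 carries a hydrogen. C9 sits next to N3 and carries the formyl carbon C5. C4 is the neighbour of C9 on the other side, and C6 beyond it carries the amino group. The product is `N[C:6]1=C[NH+:3]=[C-:9][CH:4]1[CH:5]=O`. There C5 hangs on C4. So C9-C5 breaks. C5-C4 forms. As drawn, N3 now bears a positive formal charge and C9 a negative one. No atom leaves.

Now the forecaster's line of thought. The forecaster reasoned that the ring would give up its cyclic sextet on the way to a charge-separated product. It reasoned that help from the amino group and the ring nitrogen should not make up for that cost. The forecaster concluded that the barrier would be very large. The forecaster pictured a bridged arrangement of three centres, and it thought both partial bonds should be stretched beyond a normal single bond. The forecaster assumed that the product would lie high above the reactant. It inferred that the saddle point should look like the product. It expected the new bond to be slightly the longer of the two partial bonds.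

I turn to the calculation. I start with geometry. At the saddle point the reacting atoms C9, C5 and C4 form a ring of three atoms. I look at the old bond. The optimised structures show a C9-C5 distance of 1.45 Å at the reactant end of the path, and then a C9-C5 distance of 1.89 Å at the transition state. The forecast of 1.92 Å for C9-C5 is 0.03 Å longer than the calculated value and counts as a hit.

Next the new bond. Here I find a C5-C4 distance of 1.72 Å, against a C5-C4 distance of 1.51 Å at the product end of the path. On this distance, the blind forecast of 1.98 Å for C5-C4 at the transition state is 0.26 Å longer than the calculated value. Side by side, C9-C5 at the transition state, 1.89 Å, is longer than C5-C4, 1.72 Å. So the forecaster's guess that the new bond would be slightly the longer does not hold.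

Is this a true saddle point? The frequencies show a single imaginary frequency of 420i cm-1. What moves in that mode? Of the stretching of the two forming and breaking bonds in the imaginary mode, C9-C5 makes up 69%.

How far have the bonds come? I need a convention for that: charges are IAO charges and bond orders are Wiberg bond orders in the IAO basis, at B3LYP-D3(BJ)/def2-SVP. The migrating carbon has a bond order of 0.62 for C5-C4 at the transition state and a bond order of 0.43 for C9-C5. In terms of progress, C5-C4 has made 63% of its change in bond order, and C9-C5 has made 62% of its change in bond order. Along the path C5-C4 and C9-C5 change together. The path has a single stage. The ring answers too. I read a bond order of 1.39 for N3-C9 at the transition state and a bond order of 1.11 for C9-C4. Where does charge go? The ring carbon that is left is C9 with a charge of 0.00 e at the reactant end of the path, and it becomes C9 with a charge of -0.20 e at the transition state. That brings me to the place of the saddle point on the path. The blind forecast that the transition state would be late holds: the saddle point is late.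

Only the energies remain. One convention before them: unless something else is named, an energy here is an electronic energy at ωB97M-V/def2-TZVP on geometries from B3LYP-D3(BJ)/def2-SVP in the gas phase, and a barrier is counted from the minimum at the reactant end of the path. The product end comes with a 47.9 kcal/mol reaction energy in electronic energy between the minima at the two ends of the path at ωB97M-V/def2-TZVP//B3LYP-D3(BJ)/def2-SVP in the gas phase. The climb to the bridged structure comes out as a 63.0 kcal/mol barrier in electronic energy above the minimum at the reactant end of the path at ωB97M-V/def2-TZVP//B3LYP-D3(BJ)/def2-SVP in the gas phase. For the height of the step, the blind forecast of 66.0 kcal/mol for the barrier in electronic energy above the minimum at the reactant end of the path at ωB97M-V/def2-TZVP//B3LYP-D3(BJ)/def2-SVP in the gas phase lies 3.0 kcal/mol over the calculated value.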